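The bonds to be made and changed, named by their labels, can be read from the reaction as drawn: `C[CH:5]=[C:9]=O.COC(C)=[C:3]=[O:7]>>CO/C(C)=[C:3]1\[C@@H:5](C)[C:9](=O)[O:7]1`. As drawn, from left to right, this step is a [2+2] cycloaddition of two ketenes to a 4-alkylidene beta-lactone (the diketene type).

Two bonds have to be made: C5-C3 and C9-O7. Two double bonds have to give way as well: C5-C9 drops to a single bond, and C3-O7 drops to a single bond. Now the partners, one at a time. The molecule `C[CH:5]=[C:9]=O` is a ketene whose C5 end carries one methyl group and one hydrogen. C5 is double-bonded to C9, and C9 is double-bonded to an unlabelled oxygen. The molecule `COC(C)=[C:3]=[O:7]` is a ketene too. Its substituted end is an unlabelled carbon bearing a methyl group and a methoxy group, and that carbon is double-bonded to C3, which is double-bonded to O7. The four reacting atoms are C5 and C9 of the one ketene, C3 and O7 of the other. The unlabelled oxygen on C9 and the unlabelled carbon on C3 stay double-bonded to their partners, as drawn on both sides of the reaction.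

What is new in `CO/C(C)=[C:3]1\[C@@H:5](C)[C:9](=O)[O:7]1` is a four-membered ring of C3, C5, C9 and O7, the beta-lactone. C3 now bears O7, C5 and an exocyclic double bond to the carbon with the methyl and methoxy groups. C5 is drawn as a stereocentre, with its methyl group and its hydrogen. C9 is now the lactone carbonyl carbon, bonded to O7 in the ring and to its own oxygen outside it.

Geometries from B3LYP-D3(BJ)/def2-SVP; on them electronic energies in the gas phase, barriers from the separated molecules. 0.0 kcal/mol: by so much this step's barrier moves from M06-2X/def2-TZVP, 12.5 kcal/mol, to ωB97M-V/def2-TZVP, 12.5 kcal/mol. In its class, 266 steps computed alike, the same change comes to -0.9 kcal/mol in the median and to between -1.8 kcal/mol and -0.3 kcal/mol in eight of ten: this step lies over the upper end of that span. What to allow for on a next step of this class computed alike: 0.9 kcal/mol around the barrier at M06-2X/def2-TZVP with the class's median added, as in eight of ten or more of these steps. This step's own sum, 11.6 kcal/mol, misses its barrier at ωB97M-V/def2-TZVP by 0.9 kcal/mol: within the allowance.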